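The bonds to be made and broken are read from the drawing of the step, `C[C:3](O)=[O:7].C/[CH:4]=[CH:2]\N>>C[C:3]1(O)[O:7][CH:4](C)[CH:2]1N`. Sorted by what happens to the bonds, this step stands with steps that start from two molecules, from a public data set, recomputed at one level, in which likewise a carbon-carbon bond forms, a carbon-oxygen bond forms, a carbon-carbon double bond becomes a single bond and a carbon-oxygen double bond becomes a single bond. The sorting looks at the changing bonds and at which of them share an atom, at nothing beyond in the molecules; the members hold up to 10 non-hydrogen atoms.

Two bonds have to be made, C3-C2 and O7-C4, and none has to be broken outright. C2-C4 drops to a single bond, and C3-O7 drops to a single bond. One molecule, `C[C:3](=[O:7])O`, is acetic acid. Its carboxyl carbon C3 bears a methyl group and a hydroxyl group, and O7 is the doubly bonded oxygen on that carbon. The other molecule, `C/[CH:4]=[CH:2]\N`, is an enamine whose double bond joins C2 and C4. C2 carries an amino group and one hydrogen, C4 carries a methyl group and one hydrogen, and the amino and methyl groups are drawn on the same side of that double bond. The new bonds join the carboxyl carbon C3 to the amino-bearing C2 and the oxygen O7 to the methyl-bearing C4. New in the product is a ring of four atoms. In it, C3 holds its methyl and hydroxyl groups along with O7 and C2, O7 is a ring oxygen between C3 and C4, C4 holds its methyl group and hydrogen along with O7 and C2, and C2 holds its amino group and hydrogen along with C3 and C4.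

B3LYP-D3(BJ)/def2-SVP for energies, geometries and harmonic frequencies alike, ideal gases at 298.15 K and 1 atm each; in this class two molecules meet at the saddle point, and barriers count from the separated molecules. To reach a free energy of activation the electronic barrier is corrected for zero-point energy, for thermal enthalpy and, through minus the temperature times its change, for entropy. This step's barrier is 62.7 kcal/mol in electronic energy and 76.6 kcal/mol in free energy: a correction of +13.9 kcal/mol. By itself the entropy term is +14.2 kcal/mol: two molecules that moved freely are one unit at the saddle point, and that motion is now vibration. +13.7 kcal/mol is the median correction over 181 of the class's steps, and +12.1 kcal/mol to +15.3 kcal/mol holds four in five of them; the step told here lies inside that range. An estimate for a further step of the class: its electronic barrier and 13.7 kcal/mol on top, give or take 1.6 kcal/mol; at least four counted steps in five bear that out. Tried on this step: 62.7 kcal/mol and 13.7 kcal/mol add up to 76.4 kcal/mol; the calculation gives 76.6 kcal/mol: 0.2 kcal/mol off, inside the margin.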